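Start from the drawing, and trust nothing beyond it yet: `C/[N+:6]([CH2-:4])=[CH:5]/[C:8](C)=O.C[C:9](C)=[CH2:1]>>C[N:6]1[CH2:4][C:9](C)(C)[CH2:1][C@H:5]1[C:8](C)=O`. In the left-hand molecule N6 carries a methyl group and stands between the methylene end C4 and C5, and C5 bears an acetyl group through C8. In the alkene, C9 carries two methyl groups and C1 carries two hydrogens. C5-C1 and C4-C9 are the two bonds that form. The product holds a five-membered ring with the nitrogen in it. The step drawn here, read from left to right, is a 1,3-dipolar cycloaddition of an azomethine ylide to an alkene. The transition state in question is the one in which the acetyl carbonyl group is s-cis to the reacting C5-N6 double bond.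

What could be said before any calculation? The forecaster reasoned that an alkene with only two methyl groups would be a poor partner for the ylide. The forecaster argued that the C4-C9 bond would have to form at the carbon bearing both methyl groups. The ylide was thought to be very reactive, and the forecaster judged that this would keep the climb in check. The forecaster reasoned that two pi bonds would become two sigma bonds as the ring closed, and that the dipole would be lost. From the structures one would expect energy to be released, with the lost conjugation of the ketone with the dipole trimming it only slightly.

Those are expectations. What has to be known is the height itself, and a height needs a convention: unless something else is named, an energy here is an electronic energy at ωB97M-V/def2-TZVP on geometries from B3LYP-D3(BJ)/def2-SVP in the gas phase and a barrier is counted from the separated molecules. Computed, the step has a barrier of 8.7 kcal/mol in electronic energy above the separated molecules at ωB97M-V/def2-TZVP//B3LYP-D3(BJ)/def2-SVP in the gas phase. The blind forecast of 15.0 kcal/mol for the barrier in electronic energy above the separated molecules at ωB97M-V/def2-TZVP//B3LYP-D3(BJ)/def2-SVP in the gas phase turned out 6.3 kcal/mol too high.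

Can the count start elsewhere? The two partners may first settle into a complex. The same saddle point also carries a barrier of 13.4 kcal/mol in electronic energy above the complex of the two partners at ωB97M-V/def2-TZVP//B3LYP-D3(BJ)/def2-SVP in the gas phase. How wide is the gap between the two zeros at the level of the geometries? Counted from the complex of the two partners the barrier in electronic energy at B3LYP-D3(BJ)/def2-SVP in the gas phase is 6.4 kcal/mol higher than counted from the separated molecules. The depth of the complex is no sharp number here: in a double-zeta basis close partners borrow each other's basis functions, and that lowers both the complex and the transition state by a few kcal/mol against the separated molecules.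

How much of the barrier depends on the method, with the structures kept fixed? One set of structures, the saddle point and the minima on both sides as optimised at B3LYP-D3(BJ)/def2-SVP, gives a barrier in electronic energy above the separated molecules in the gas phase of 4.6 kcal/mol at B3LYP-D3(BJ)/def2-SVP, 6.6 kcal/mol at PBE0-D3(BJ)/def2-TZVP, 8.4 kcal/mol at ωB97X-D/6-311+G(d,p), 6.6 kcal/mol at ωB97X-D/def2-SVP and 8.7 kcal/mol at ωB97M-V/def2-TZVP. Set against the geometry's own level, from B3LYP-D3(BJ)/def2-SVP to PBE0-D3(BJ)/def2-TZVP//B3LYP-D3(BJ)/def2-SVP the barrier, counted from the separated molecules, rises by 2.0 kcal/mol; both barriers are in electronic energy in the gas phase. Likewise, from B3LYP-D3(BJ)/def2-SVP to ωB97X-D/def2-SVP//B3LYP-D3(BJ)/def2-SVP the barrier, counted from the separated molecules, rises by 2.0 kcal/mol; both barriers are in electronic energy in the gas phase. Finally, from B3LYP-D3(BJ)/def2-SVP to ωB97X-D/6-311+G(d,p)//B3LYP-D3(BJ)/def2-SVP the barrier, counted from the separated molecules, rises by 3.8 kcal/mol; both barriers are in electronic energy in the gas phase.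

Where does the step lead? The calculation finds a reaction energy that comes to -44.6 kcal/mol in electronic energy between the minima at the two ends of the path at ωB97M-V/def2-TZVP//B3LYP-D3(BJ)/def2-SVP in the gas phase. The geometry's own level yields a reaction energy that comes to -36.3 kcal/mol in electronic energy between the minima at the two ends of the path at B3LYP-D3(BJ)/def2-SVP in the gas phase. The two sides as separate molecules show a reaction energy that comes to -55.8 kcal/mol in electronic energy between the separate, relaxed molecules of the two sides at ωB97M-V/def2-TZVP//B3LYP-D3(BJ)/def2-SVP in the gas phase. The blind forecast of -45.0 kcal/mol for the reaction energy in electronic energy between the separate, relaxed molecules of the two sides at ωB97M-V/def2-TZVP//B3LYP-D3(BJ)/def2-SVP in the gas phase turned out 10.8 kcal/mol too high.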